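Before any calculation there is only the drawing: `Cc1cc(-c2ncco2)c[n:9][c:4]1[N:5]=[N+:3]=[N-:8]>>Cc1cc(-c2ncco2)c[n:9]2[c:4]1[n:5][n:3][n:8]2`. The forecaster thought at once of the lone pair on N9 reaching for the terminal azide nitrogen N8. As drawn, from left to right, this step is an azide-tetrazole ring closure. What can be read off the structures comes to this. The azide hangs on C4, C4 is bonded to N9, and the new bond N9-N8 closes a five-membered ring of N9, C4, N5, N3 and N8. The six-membered ring carries a methyl group on the carbon next to C4 and an oxazolyl group, with one ring carbon between the two.

What do these groups do to the height of the climb? The forecaster reasoned that the methyl group would slightly raise the nucleophilicity of N9. The oxazolyl group, by the same reasoning, should pull density from N9 and slightly disfavour closure. The forecaster concluded that the two influences would roughly cancel. The barrier should then stay near that of an azide without these groups. The forecaster reasoned that the reacting atoms would be held close together, that the entropic cost would be minimal, and that only azide bending and a partial loss of azide delocalisation would have to be paid. The forecaster inferred a figure for the barrier from that.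

What should the saddle point look like? The forecaster pictured the azide as only partly bent there. The forecaster judged that the transition state would be central. The forecaster guessed a value for the N9-N8 distance there as well.

Now the height of the climb, and the convention for it: unless something else is named, an energy here is a free energy (low modes after Grimme, 1 M) at ωB97X-D/def2-TZVP on geometries from B3LYP-D3(BJ)/def2-SVP in the gas phase and a barrier is counted from the minimum at the reactant end of the path. The calculation gives a 21.4 kcal/mol barrier above the minimum at the reactant end of the path, in free energy (low modes after Grimme, 1 M) at ωB97X-D/def2-TZVP//B3LYP-D3(BJ)/def2-SVP in the gas phase. The blind forecast of 17.0 kcal/mol for the barrier in free energy (low modes after Grimme, 1 M) above the minimum at the reactant end of the path at ωB97X-D/def2-TZVP//B3LYP-D3(BJ)/def2-SVP in the gas phase came out 4.4 kcal/mol too low.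

Where does the path end? The closed ring comes with a -2.0 kcal/mol reaction energy between the minima at the two ends of the path, in free energy (low modes after Grimme, 1 M) at ωB97X-D/def2-TZVP//B3LYP-D3(BJ)/def2-SVP in the gas phase.

Next, the geometry of the saddle point. The optimised structure has an N9-N8 distance of 1.99 Å at the transition state. The forecast of 1.95 Å for N9-N8 came out 0.04 Å too short, which counts as a hit. The closed ring has an N9-N8 distance of 1.36 Å at the product end of the path.

Can one distance say how far the bonds have come? For that the scale must be named: charges are IAO charges and bond orders are Wiberg bond orders in the IAO basis, at B3LYP-D3(BJ)/def2-SVP. Bond by bond, the saddle-point structure has N9-N8 with a bond order of 0.44 at the transition state, C4-N5 with a bond order of 1.19 and N3-N8 with a bond order of 2.10. The two atoms of the new bond need checking too, and the calculation has -0.31 e on N9 at the reactant end of the path against -0.18 e on N9 at the transition state. Its partner has -0.13 e on N8 at the reactant end of the path against -0.07 e on N8 at the transition state.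

How far along the way is the new bond at the saddle point? N9-N8 has made 36% of its change in bond order. Along the path the bonds change in one stage. The blind forecast that the transition state would be central does not hold: the transition state is early.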